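Question: how does the ring opening of `CO[C:7]1([NH2:8])C[C:2]1(C)C` by `[CH2:3]=[NH:1]` to give `[H]/N=C(\CC(C)(C)NC)OC` run along its path, where does its transition state lie, and how high is its barrier?

Start with what the drawn structures show. The first reactant is a three-membered carbon ring. One ring carbon, C7, bears a methoxy group and an amino group whose nitrogen is N8, and N8 carries the hydrogen H8. The neighbouring ring carbon, C2, bears two methyl groups. The remaining ring member is an unsubstituted methylene. The second reactant is an imine, with nitrogen N1 doubly bonded to the methylene carbon C3. With labels the reaction is `CO[C:7]1([NH2:8])C[C:2]1(C)C.[NH:1]=[CH2:3]>>[H]/[N:8]=[C:7](\C[C:2](C)(C)[NH:1][CH3:3])OC`. Two bonds form: C2-N1 is a new bond, and C3-H8 is a new bond. Two bonds break: C2-C7 is lost, which opens the ring, and N8-H8 is lost. C7-N8 rises to a double bond and C3-N1 drops to a single bond. The reacting atoms form a ring of six at the transition state.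

What would one expect from these structures alone? The forecaster pictured the ring bond in the role of an ene double bond, with the imine as the partner that takes up the hydrogen. It reasoned that the amino and methoxy groups on C7 should let that carbon carry positive charge as the ring bond stretches, and that the amine lone pair would push the ring open. The forecaster thought that the imine nitrogen would be drawn to C2, so the bond C2-N1 should change before C3-H8. The hydrogen transfer was expected to finish only past the saddle point, so that the path would have one transition state but two stages. The forecaster judged that the cost of breaking the ring bond would be paid back by the products, so the transition state should be central. The barrier was expected to be kept up by the quaternary centre at C2 and by the need to organise the six atoms.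

Now the calculation, with its conventions stated once: barriers are counted from the complex of the two partners; unless something else is named they are given in electronic energy, in the gas phase, at B3LYP-D3(BJ)/def2-SVP, and bond orders are Wiberg bond orders in the IAO basis and charges are IAO charges.

Look at the start of the stretch, at the ring bond and at the distances between the two partners: 1% into the stretch of the path in which the bonds change, the electronic energy at B3LYP-D3(BJ)/def2-SVP in the gas phase stands at 21.8 kcal/mol above the complex of the two partners; C3-H8 is 2.10 Å long (bond order 0.03), C2-N1 is 2.57 Å long (0.03), N8-H8 is 1.02 Å long (0.89), C2-C7 is 1.69 Å long (0.81). The next thing to find is the top of the path: the transition state comes at 55% of the stretch of the path in which the bonds change. On its position, the blind forecast that the transition state would be central holds: judged by how far the bond changes have come, the transition state is central. Among the four bonds there, at the transition state, C2-N1 is less advanced than C2-C7, and at the transition state, N8-H8 and C3-H8 are about equally far along.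

Past the top, look at where the hydrogen H8 sits and at what remains of the ring bond: 75% into the stretch of the path in which the bonds change, the electronic energy at B3LYP-D3(BJ)/def2-SVP in the gas phase stands at 24.9 kcal/mol above the complex of the two partners; C3-H8 is 1.10 Å long (bond order 0.85), C2-N1 is 2.07 Å long (0.75), N8-H8 is 1.72 Å long (0.09), C2-C7 is 2.28 Å long (0.06).

Do the bonds change in separate phases? The blind forecast that the path would run in two stages does not hold: along the path the bonds change in one stage. As to the sequence of the two new bonds, the forecast that C2-N1 would change before C3-H8 along the path has the numbers leaning against it: past the top they put C3-H8 ahead, though not by enough on every measure for a firm call.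

Finally the height. The top of this path corresponds to a barrier of 47.4 kcal/mol in electronic energy above the complex of the two partners at B3LYP-D3(BJ)/def2-SVP in the gas phase. A single-point energy on the same geometries yields a barrier of 60.2 kcal/mol in electronic energy above the complex of the two partners at ωB97M-V/def2-TZVP//B3LYP-D3(BJ)/def2-SVP in the gas phase. Against the path's own value, the blind forecast of 32.0 kcal/mol for the barrier in electronic energy above the complex of the two partners at B3LYP-D3(BJ)/def2-SVP in the gas phase was 15.4 kcal/mol too low.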